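The starting structure, `Clc1ccccc1[C@@H:8]1[CH:3]=[CH:7][S:6]1`, is a small ring. The ring as drawn has four members: one sulfur and three carbons. C8 is the one saturated ring carbon, and it carries a hydrogen and a phenyl group with chlorine on the position next to the point of attachment. S6 is joined to C8 and C7 and bears no group of its own. C3 and C7 share the ring double bond, each with one hydrogen.

The drawn change is `Clc1ccccc1[C@@H:8]1[CH:3]=[CH:7][S:6]1>>Clc1ccccc1/[CH:8]=[CH:3]/[CH:7]=[S:6]`. The step drawn here, read from left to right, is a four-electron ring opening of a 2H-thiete. S6-C8 breaks, and the ring opens with it. C3-C8 rises to a double bond. S6-C7 rises to a double bond. C7-C3 drops to a single bond. The aryl group stays on C8, an atom of the breaking bond.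

How stretched is the breaking bond at the top of the climb? The ring begins with S6-C8 at 1.91 Å at the reactant end of the path, and the saddle point has S6-C8 at 2.48 Å at the transition state.

The bond orders are of Wiberg's kind, in the IAO basis and the charges are IAO charges, at B3LYP-D3(BJ)/def2-SVP. How far has each bond come by then? S6-C8 has made 51% of its change in bond order at the transition state, with an S6-C8 bond order of 0.52. Around the opening ring, the calculation has an S6-C7 bond order of 1.34, a C3-C8 bond order of 1.22 and a C7-C3 bond order of 1.62. The transition state is central, and the path runs in one stage.

Which of the two atoms takes up electrons as they part? S6 has 0.10 e on S6 at the reactant end of the path and -0.08 e on S6 at the transition state. C8 has -0.14 e on C8 at the reactant end of the path and -0.04 e on C8 at the transition state.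

How high is the climb, and where does the step end? What follows is free energy (harmonic, 1 M) at ωB97M-V/def2-TZVP on geometries from B3LYP-D3(BJ)/def2-SVP in the gas phase, with each barrier counted from the reactant at its lowest located minimum, wherever nothing else is named. The calculation finds a 22.5 kcal/mol barrier at ωB97M-V/def2-TZVP//B3LYP-D3(BJ)/def2-SVP in the gas phase, in free energy (harmonic, 1 M), above the reactant at its lowest located minimum. The open thioaldehyde form, `S=C/C=C/c1ccccc1Cl`, closes the step with a -6.4 kcal/mol reaction energy at ωB97M-V/def2-TZVP//B3LYP-D3(BJ)/def2-SVP in the gas phase, in free energy (harmonic, 1 M), between the reactant and the product, each at its lowest located minimum.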